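`CC(C)[C:3]#[N+:8][O-:7].C/[CH:1]=[CH:2]/[N+](=O)[O-]>>CC(C)[C:3]1=[N:8][O:7][C@H:2]([N+](=O)[O-])[C@H:1]1C`

`CC(C)[C:3]#[N+:8][O-:7].C/[CH:1]=[CH:2]/C>>CC(C)[C:3]1=[N:8][O:7][C@H:2](C)[C@H:1]1C`

Each of the two reactions drawn here, read from left to right, is a 1,3-dipolar cycloaddition of a nitrile oxide to an alkene.

One group separates the two structures: C2 bears a nitro group in the nitro member and a methyl group in the methyl member. That group sits directly on a reacting atom, as C2 gains a bond in both reactions. Both members start from the same nitrile oxide, in which an isopropyl group stands on C3, C3 is triple-bonded to N8, N8 carries the positive formal charge and O7 the negative one. Its partner in each member is an alkene drawn trans, with a carbon-carbon double bond between C1 and C2 and a methyl group on C1. Two bonds form, alike in both reactions: C3-C1 and O7-C2. No bond is drawn as breaking. C1-C2 drops to a single bond, and C3-N8 is drawn as a double bond in the product, where the formal charges on N8 and O7 are gone. Each product is a five-membered ring of C3, N8, O7, C2 and C1, with the isopropyl group on C3, the methyl group on C1, and both C1 and C2 drawn as stereocentres. The varied group stays on C2 in each product.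

One set of geometries, from B3LYP-D3(BJ)/def2-SVP, serves both levels; electronic energy and the gas phase hold for every barrier here; which barrier is the lower is said only for gaps over 1.0 kcal/mol; the zero of both barriers is the separated molecules. At M06-2X/def2-TZVP, the nitro member has a barrier of 15.3 kcal/mol and the methyl member one of 17.7 kcal/mol; the nitro member's is the lower by 2.4 kcal/mol. The nitro member's barrier stands at 12.4 kcal/mol and the methyl member's at 14.6 kcal/mol at ωB97M-V/def2-TZVP; the gap is 2.2 kcal/mol, and the lower barrier is the nitro member's. Between M06-2X/def2-TZVP and ωB97M-V/def2-TZVP the two barriers move by -2.9 kcal/mol (the nitro member) and -3.1 kcal/mol (the methyl member); the gap between the two, counted as the methyl member's barrier less the nitro member's, changes from +2.4 kcal/mol to +2.2 kcal/mol, by 0.2 kcal/mol. Among 865 counted pairs that 961 reactions of the class form, 3.1 kcal/mol is the median size of a barrier's move and 0.2 kcal/mol that of a gap's; eight of ten gaps move by 0.6 kcal/mol or less; among the 479 pairs with a called gap at M06-2X/def2-TZVP the order is the same at ωB97M-V/def2-TZVP for 462, the other way round for none and too close to call for 17; this pair is among those counted. If a further pair of this class is in question, the gap at ωB97M-V/def2-TZVP is usually found within 0.6 kcal/mol of the gap at M06-2X/def2-TZVP; against a gap's 0.2 kcal/mol, a barrier's own median move is 3.1 kcal/mol: twice as much or more; none of these numbers says how accurate either level is. Here the gap moves by 0.2 kcal/mol and so lies within the 0.6 kcal/mol that eight of ten keep; the pair's order holds: the nitro member has the lower barrier at M06-2X/def2-TZVP and at ωB97M-V/def2-TZVP.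

How often such an estimate holds was counted on some computed cases of the class; for further cases it may hold less often.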